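`C[C:4](=[S:2])[O:8][c:9]1ccccc1C(=O)C(F)(F)F>>C[C:4]([S:2][c:9]1ccccc1C(=O)C(F)(F)F)=[O:8]`

`C[C:4](=[S:2])[O:8][c:9]1ccccc1Oc1ccccc1>>C[C:4]([S:2][c:9]1ccccc1Oc1ccccc1)=[O:8]`

The two reactions shown share their class: either one, taken from left to right as drawn, is a 1,3 shift of an aryl group from oxygen to sulfur in O-aryl thiono compounds.

The trifluoroacetyl member and the phenoxy member share the same four labelled atoms: C4, which bears a methyl group, S2, O8 and the ring carbon C9. On the left-hand side of each reaction, C4 is double-bonded to S2 and single-bonded to O8, and O8 links C4 to the ring at C9. S2 is terminal there, bonded to C4 alone. On the right-hand side, S2 is the link between C4 and C9, and O8 is the terminal atom, double-bonded to C4. For both members, the new bond is C9-S2, which forms, and C9-O8 breaks. C4-S2 drops to a single bond and O8-C4 rises to a double bond.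

The one group changed stands on the ring carbon directly bonded to C9. In the trifluoroacetyl member, that ring carbon bears a carbonyl carbon, which in turn carries a trifluoromethyl group. In the phenoxy member, it bears an oxygen atom that links a second benzene ring. The group is therefore next to C9 and on none of the labelled atoms. On the left-hand side, it is the ring neighbour of the carbon that carries O8. On the right-hand side, it is the ring neighbour of the carbon that carries S2.

The structures of reactants and products were optimised once, at B3LYP-D3(BJ)/def2-SVP, and their harmonic frequencies come from that level too; reaction energies are ranked with their signs, the more negative being the lower, and not ranked at 1.0 kcal/mol or less apart; for both members the reaction energy is taken between the reactant and the product, each at its lowest located minimum, right-hand side less left-hand side; neither the level nor the medium changes: each number is a reaction energy at B3LYP-D3(BJ)/def2-SVP in the gas phase; zero-point correction means adding, for each molecule, the energy that its harmonic vibrations keep at absolute zero.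

In electronic energy the trifluoroacetyl member shows a reaction energy of -9.9 kcal/mol, the phenoxy member one of -11.9 kcal/mol: a difference of 2.0 kcal/mol, and the phenoxy member lies lower.

For the reaction energy in the zero-point-corrected energy the calculation returns -10.6 kcal/mol for the trifluoroacetyl member and -12.6 kcal/mol for the phenoxy member, so that the phenoxy member lies 2.0 kcal/mol lower.

The difference, the phenoxy member's reaction energy less the trifluoroacetyl member's, is itself a reaction energy: that of a formal exchange, the phenoxy member's reaction run forwards and the trifluoroacetyl member's run backwards.

From electronic energy to the zero-point-corrected energy, -0.7 kcal/mol is the shift of the trifluoroacetyl member's reaction energy and -0.7 kcal/mol that of the phenoxy member's: the difference stays at -2.0 kcal/mol, the same to the tenth.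

For this class the count runs over 160 pairs, which draw on 145 reactions: a reaction energy shifts by 0.6 kcal/mol in the median, a difference by 0.1 kcal/mol (sizes only); eight in ten differences change by 0.1 kcal/mol at most; a lower member can be named in electronic energy in 60 pairs: in the zero-point-corrected energy the same member is lower in 57, the other in none, and the call is too close in 3; this pair was itself counted for the class.

In the case of one more pair from this class, no correction is applied: the difference in electronic energy is taken over in the zero-point-corrected energy, and eight times out of ten that misses by 0.1 kcal/mol or less; the ranking is kept in 57 of 60 ranked pairs; one reaction energy alone shifts by 0.6 kcal/mol in the median, at least double the 0.1 kcal/mol of a difference; the 0.1 kcal/mol reflects how the differences scatter, not how accurate the harmonic treatment is.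

In this pair the difference is the same to the tenth at both settings, within the rule's 0.1 kcal/mol; and the phenoxy member keeps the lower reaction energy from electronic energy to the zero-point-corrected energy.

How often such an estimate holds was counted on some computed cases of the class; for further cases it may hold less often.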